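The bonds to be made and broken stand in the drawn reaction, `C[CH:4]=[N+:7]=[N-:2].C/[CH:1]=[N:6]/C>>C[C@@H:4]1[N:7]=[N:2][N:6](C)[C@H:1]1C`. As drawn, from left to right, this step is a 1,3-dipolar cycloaddition of a diazo compound to an imine. Two new bonds form, C4-C1 and N2-N6, and no bond is drawn as broken outright. The diazo compound `C[CH:4]=[N+:7]=[N-:2]` has a carbon, C4, bearing one methyl group and one hydrogen and doubly bonded to the central nitrogen N7, which carries the formal positive charge; the terminal nitrogen N2 carries the formal negative charge. In the imine `C/[CH:1]=[N:6]/C`, C1 bears one methyl group and one hydrogen, and N6 bears a second methyl group. C4-N7 drops to a single bond and C1-N6 drops to a single bond. The product `C[C@@H:4]1[N:7]=[N:2][N:6](C)[C@H:1]1C` is a five-membered ring with no formal charges, C4 and C1 are neighbouring stereocentres in it, and N6 is its one nitrogen bearing a substituent.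

Nothing was optimised in a solvent model: the gas-phase geometries are kept, and the energy in such a model is computed on them as they are; every barrier is taken from the separated molecules; one level serves throughout, B3LYP-D3(BJ)/def2-SVP, and the energies are electronic. This step's barrier stands at 15.4 kcal/mol in a conductor-like polarizable continuum model of acetonitrile and at 14.9 kcal/mol in the SMD (solvation model based on density) continuum model of acetonitrile: a change of -0.5 kcal/mol. Among the steps counted for the class, 65 in all, this change of model moves the barrier by -0.9 kcal/mol in the median; -1.5 kcal/mol to -0.4 kcal/mol covers eight of ten steps; this step is one of the counted; it lies within that span. If a further step of this class is in question, its barrier in the conductor-like model of acetonitrile less 0.9 kcal/mol stands for the one in the SMD model of acetonitrile, in most cases within 0.6 kcal/mol, the span's greatest distance from the median; the margin takes up the spread of the shift: how near a continuum model comes to a real solvent is another matter; with 0.6 kcal/mol of margin on 0.9 kcal/mol, eight cases of ten share the sign of the shift, while its size runs from -1.5 kcal/mol to -0.4 kcal/mol. Taking this step as the case, 15.4 kcal/mol less 0.9 kcal/mol is 14.5 kcal/mol, while the SMD model of acetonitrile gives 14.9 kcal/mol, a distance of 0.4 kcal/mol, inside the margin; with nothing taken off the gap would be 0.5 kcal/mol.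

How often such an estimate holds was counted on some computed cases of the class; for further cases it may hold less often.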